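`CC[C:7](C)=[N+:4]=[N-:8].CO[C:1]#[C:6]C`

Groups at the reacting atoms, straight off the drawing: methyl and ethyl on C7, a methoxy group on C1, and methyl on C6, in `CC[C:7](C)=[N+:4]=[N-:8].CO[C:1]#[C:6]C>>CC[C@:7]1(C)[N:4]=[N:8][C:1](OC)=[C:6]1C`. As drawn, from left to right, this step is a 1,3-dipolar cycloaddition of a diazo compound to an alkyne. The diazo partner is the chain C7, N4, N8, with the formal positive charge on N4 and the formal negative charge on the terminal N8. The alkyne is internal: C1 is triple-bonded to C6, the methoxy oxygen is attached directly to C1, and the two alkyne carbons carry different groups. Two bonds form, C7-C6 and N8-C1: the carbon end of the diazo unit joins the methyl-bearing alkyne carbon, and the terminal nitrogen joins the methoxy-bearing one. C7-N4 drops to a single bond and C6-C1 drops to a double bond. At the saddle point the reacting atoms form a ring of five atoms. New in the product `CC[C@:7]1(C)[N:4]=[N:8][C:1](OC)=[C:6]1C` is a five-membered ring with no formal charges: C7 now bears methyl, ethyl, N4 and C6 and is a stereocentre as drawn, C1 bears the methoxy group and N8, and C6 bears methyl and C7. On geometries from B3LYP-D3(BJ)/def2-SVP throughout: electronic energies in the gas phase, with barriers from the complex of the two partners. At B3LYP-D3(BJ)/def2-SVP this step's barrier is 17.2 kcal/mol, at B3LYP-D3(BJ)/def2-TZVP 18.3 kcal/mol: a move by +1.1 kcal/mol. Computed alike, 54 steps of its class show a median move of +0.7 kcal/mol; between 0.0 kcal/mol and +1.2 kcal/mol fall eight of ten moves: this step lies inside that span. The class's median added to the barrier at B3LYP-D3(BJ)/def2-SVP estimates the barrier at B3LYP-D3(BJ)/def2-TZVP for a next step computed alike, 0.7 kcal/mol being the allowance: eight of ten or more of the steps counted came within the allowance. Taken as it is, this step's barrier at B3LYP-D3(BJ)/def2-SVP misses the one at B3LYP-D3(BJ)/def2-TZVP by 1.1 kcal/mol; the median puts the sum at 17.9 kcal/mol, a distance of 0.4 kcal/mol: within the allowance. This step is one of the 54 steps counted.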